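`C[c:7]1[n:3][n:1][n:2](-c2cccc(-c3cccc(Cl)c3)c2)[n:5]1`

A methyl group sits on C7 of the five-membered ring. N2 bears a biaryl group, a benzene ring that carries a second, chlorine-substituted benzene ring. C7 stands between N3 and N5, and N2 stands between N1 and N5. Drawn with its labels, the step is `C[c:7]1[n:3][n:1][n:2](-c2cccc(-c3cccc(Cl)c3)c2)[n:5]1>>C[C:7]#[N+:5][N-:2]c1cccc(-c2cccc(Cl)c2)c1.[N:3]#[N:1]`.

The step drawn here, read from left to right, is a loss of dinitrogen from a 2,5-disubstituted tetrazole to a nitrile imine.

As drawn, C7-N3 and N2-N1 break. N3 and N1 leave as dinitrogen, while C7, N5 and N2 remain joined in the nitrile imine, with the biaryl group still on N2.

The forecaster reasoned that the intact ring would have to be paid for at the transition state. It expected the nitrile imine to be an uncomfortable species. It expected the methyl group on C7 to do little, and it thought the biaryl group on N2 would help only somewhat. The forecaster judged the barrier from these costs.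

The forecaster mistakenly judged C7-N3 the weaker of the two ring bonds, though in such a tetrazole the weaker is the nitrogen-nitrogen bond, N2-N1. It expected C7-N3 to lengthen first and N2-N1 to let go only as the dinitrogen took shape. The drive from the new triple bond of dinitrogen should arrive late, so the transition state should sit closer to the separated products than to the intact ring. The forecaster expected a single saddle with no intermediate on the way, and it concluded that the path would run in one stage.

Now the path itself. Energies are given in electronic energy at B3LYP-D3(BJ)/def2-SVP in the gas phase, unless something else is named, and a barrier is counted from the minimum at the reactant end of the path. Throughout, by bond order is meant the Wiberg bond order in the IAO basis. For the two bonds that break, C7-N3 and N2-N1, at 50% of the stretch of the path in which the bonds change the electronic energy at B3LYP-D3(BJ)/def2-SVP in the gas phase is 37.1 kcal/mol above the minimum at the reactant end of the path, with C7-N3 at 1.62 Å (bond order 0.77), N2-N1 at 2.13 Å (0.41).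

Where does the transition state lie? The transition state comes at 59% of the stretch of the path in which the bonds change. On position, the blind forecast that the transition state would be late holds: judged by how far the bond changes have come, the transition state is late.

How high is the climb to it? The calculation gives a 39.0 kcal/mol barrier in electronic energy above the minimum at the reactant end of the path at B3LYP-D3(BJ)/def2-SVP in the gas phase. Beside it stands a 46.5 kcal/mol barrier in electronic energy above the minimum at the reactant end of the path at ωB97M-V/def2-TZVP//B3LYP-D3(BJ)/def2-SVP in the gas phase. The blind forecast of 38.0 kcal/mol for the barrier in electronic energy above the minimum at the reactant end of the path at B3LYP-D3(BJ)/def2-SVP in the gas phase was 1.0 kcal/mol too low, which counts as a hit.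

Do C7-N3 and N2-N1 change together or one after the other? N2-N1 reaches half of its change at 31% of the stretch of the path in which the bonds change, and C7-N3 reaches half of its change at 54% of that stretch. The blind forecast that C7-N3 would change before N2-N1 along the path does not hold: along the path N2-N1 changes before C7-N3.

For the overall profile, the forecast that the path would run in one stage holds: the path runs in one stage.

Then, for C7-N3 and N2-N1 again, at 99% of the stretch of the path in which the bonds change the electronic energy at B3LYP-D3(BJ)/def2-SVP in the gas phase is 26.1 kcal/mol above the minimum at the reactant end of the path, with C7-N3 at 2.44 Å (bond order 0.07), N2-N1 at 2.50 Å (0.07). At 99% of that stretch the path is not yet at its end: the energy there lies 7.8 kcal/mol above the minimum at the product end of the path. The step comes out with an 18.3 kcal/mol reaction energy in electronic energy between the minima at the two ends of the path at B3LYP-D3(BJ)/def2-SVP in the gas phase.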